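The two starting molecules are `FC(F)(F)[C:8]#[N+:9][O-:4]` and `C[C:6]1=[CH:3]C1`. In the former a trifluoromethyl group sits on C8, which is joined to N9, and N9 carries the terminal oxygen O4 with its formal negative charge. In the latter the double bond C3-C6 lies inside a three-membered ring; C6 bears a methyl group and C3 bears only hydrogen. C8 and O4 are the reacting ends of one molecule, C3 and C6 those of the other, and the two ways of pairing them define the fork.

On the methyl-bearing carbon at oxygen path the new bonds C8-C3 and O4-C6 form and the product is `C[C@:6]12C[C@H:3]1[C:8](C(F)(F)F)=[N:9][O:4]2`. On the methyl-bearing carbon at carbon path the new bonds C8-C6 and O4-C3 form and the product is `C[C@]12C[C@H]1ON=C2C(F)(F)F`. In each case the reacting atoms make up a ring of five atoms at the transition state.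

The forecaster reasoned that the trifluoromethyl group would make the oxygen-bearing molecule an acceptor of electrons. It reasoned that the decisive interaction would then link the filled orbital of the double bond with the empty orbital of that molecule. The methyl group was expected to polarise the filled orbital toward C3, and the empty orbital was expected to be weighted toward C8. The forecaster argued that pairing these two ends would put O4 on the methyl-bearing C6. The forecaster thought that the trifluoromethyl and methyl groups would get in each other's way on neighbouring carbons in the other pairing, and that the unsubstituted oxygen would tolerate C6 better. The forecaster expected that the methyl-bearing carbon at oxygen path would have the lower barrier, by a moderate gap.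

A convention for the energies comes next: unless something else is named, an energy here is an electronic energy at ωB97M-V/def2-TZVP on geometries from B3LYP-D3(BJ)/def2-SVP in the gas phase, and a barrier is counted from the separated molecules. On the order of the two barriers, the blind forecast that the methyl-bearing carbon at oxygen path would have the lower barrier holds: the barrier in electronic energy above the separated molecules at ωB97M-V/def2-TZVP//B3LYP-D3(BJ)/def2-SVP in the gas phase on the methyl-bearing carbon at oxygen path, 8.3 kcal/mol, is lower than that on the methyl-bearing carbon at carbon path, 10.1 kcal/mol. The blind forecast of 3.0 kcal/mol for the gap by which the methyl-bearing carbon at oxygen path would lie below the other, both barriers taken in electronic energy above the separated molecules at ωB97M-V/def2-TZVP//B3LYP-D3(BJ)/def2-SVP in the gas phase, came out 1.2 kcal/mol too large, which counts as a hit.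

In the calculation, the barrier in electronic energy above the separated molecules at ωB97M-V/def2-TZVP//B3LYP-D3(BJ)/def2-SVP in the gas phase of the methyl-bearing carbon at carbon path lies 1.8 kcal/mol above that of the methyl-bearing carbon at oxygen path. As the verdict between the rivals, the methyl-bearing carbon at oxygen path is favoured over the methyl-bearing carbon at carbon path, of the paths computed. The geometry's own method can be asked as well: the barrier in electronic energy above the separated molecules at B3LYP-D3(BJ)/def2-SVP in the gas phase on the methyl-bearing carbon at oxygen path, 3.8 kcal/mol, is lower than that on the methyl-bearing carbon at carbon path, 5.6 kcal/mol. On the product side, the reaction energy in electronic energy between the separate, relaxed molecules of the two sides at ωB97M-V/def2-TZVP//B3LYP-D3(BJ)/def2-SVP in the gas phase on the methyl-bearing carbon at oxygen path, -82.0 kcal/mol, is lower than that on the methyl-bearing carbon at carbon path, -79.8 kcal/mol.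

What sets the two saddle points apart is a matter of bond orders and charges, and by bond order is meant the Wiberg bond order in the IAO basis, by charge the IAO charge, at B3LYP-D3(BJ)/def2-SVP. As to position along the path, the transition state is early in both paths. By the computed descriptors, the two paths are about the same in the mean share of their change in bond order that the two forming bonds have made and the charge on C8, all at the transition state. A difference appears in how evenly the bonds change: the synchronicity at the transition state of the methyl-bearing carbon at oxygen path, 0.78, is smaller than that at the transition state of the methyl-bearing carbon at carbon path, 0.87. The atoms of the former double bond also differ in charge. The optimised saddle point has a charge of -0.19 e on C3 at the transition state of the methyl-bearing carbon at oxygen path and a charge of 0.06 e on C6. Its rival has a charge of -0.13 e on C3 at the transition state of the methyl-bearing carbon at carbon path and a charge of 0.00 e on C6.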